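The 3-fluorophenyl member: `[CH3:5][OH:9].Fc1cccc(C[CH:1]=[O:8])c1>>[CH2:5]=[O:9].Fc1cccc(C[CH2:1][OH:8])c1`. The 4-cyanophenyl member: `[CH3:5][OH:9].N#Cc1ccc(C[CH:1]=[O:8])cc1>>[CH2:5]=[O:9].N#Cc1ccc(C[CH2:1][OH:8])cc1`. The two reactions drawn here belong to one class: read from left to right, each is an uncatalysed transfer of two hydrogens from an alcohol to a carbonyl group.

Same in both: the hydrogen source is methanol, `[CH3:5][OH:9]`, with its carbon labelled C5 and its oxygen O9; H5 sits on C5 and H9 on O9. The other reactant is an aldehyde whose carbonyl carbon C1 carries O8 and is bonded to a methylene group, and that methylene is bonded to a benzene ring. Bond changes as drawn, the same for both: H5-C1 forms, H9-O8 forms, H5-C5 breaks, O9-H9 breaks. C5-O9 rises to a double bond and C1-O8 drops to a single bond.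

Now the one group that differs. The 3-fluorophenyl member has the aldehyde `O=CCc1cccc(F)c1`, with a fluorine on the ring carbon two bonds away from the one holding the methylene. The 4-cyanophenyl member has `N#Cc1ccc(CC=O)cc1`, with a cyano group on the ring carbon straight across from it. Neither group stands on a reacting atom or next to one: each is further off, beyond the methylene, out on the ring.

Products: formaldehyde, `C=O`, in both, plus a primary alcohol that keeps the ring and its group, `OCCc1cccc(F)c1` for the 3-fluorophenyl member and `N#Cc1ccc(CCO)cc1` for the 4-cyanophenyl member.

Two barriers that lie 1.0 kcal/mol or less apart count as too close to call; both media use one set of geometries, optimised in the gas phase; the barriers are given in electronic energy, all of them at B3LYP-D3(BJ)/def2-SVP; either member's barrier starts from the separated molecules. For the 3-fluorophenyl member the barrier in the gas phase is 21.0 kcal/mol, for the 4-cyanophenyl member it is 19.7 kcal/mol; the gap is 1.3 kcal/mol, and the lower barrier is the 4-cyanophenyl member's. In a conductor-like polarizable continuum model of acetonitrile one finds a barrier of 23.0 kcal/mol for the 3-fluorophenyl member and of 22.7 kcal/mol for the 4-cyanophenyl member, a gap of 0.3 kcal/mol: too close to call. Set against the gas phase, the conductor-like model of acetonitrile moves the 3-fluorophenyl member's barrier by +2.0 kcal/mol and the 4-cyanophenyl member's by +3.0 kcal/mol; the 4-cyanophenyl member's barrier less the 3-fluorophenyl member's makes a gap of -1.3 kcal/mol before the change and of -0.3 kcal/mol after, a move of 1.0 kcal/mol. Among 257 counted pairs that 234 reactions of the class form, a single barrier moves by a median of 2.4 kcal/mol, the gap of a pair by a median of 0.4 kcal/mol, signs left aside; eight of ten gaps stay within 0.9 kcal/mol; 139 of the pairs have a gap that is called in the gas phase: in the conductor-like model of acetonitrile the order is kept in 114 of these, turned round in none and too close to call in 25; the class's count takes in this pair too. With a further pair of the class in view, the gap in the gas phase carries over to the conductor-like model of acetonitrile as it is, within 0.9 kcal/mol in eight cases of ten; a single barrier is another matter: its median move, 2.4 kcal/mol, is at least twice the gap's, 0.4 kcal/mol; none of these numbers says how accurate the continuum model is. Here the gap moves by 1.0 kcal/mol, which is beyond the allowance of 0.9 kcal/mol; and the order that is called in the gas phase cannot be called in the conductor-like model of acetonitrile.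

How often such an estimate holds was counted on some computed cases of the class; for further cases it may hold less often.

The gas-phase barriers are better taken from ωB97M-V/def2-TZVP, which on the same geometries gives 29.7 kcal/mol for the 3-fluorophenyl member and 29.3 kcal/mol for the 4-cyanophenyl member.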